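Student: What has to change in `C[N:1]=[C:9]=Nc1cccc(F)c1.[O:7]=[CH:3][OH:8]>>C[NH:1]/[C:9](=N/c1cccc(F)c1)[O:7][CH:3]=[O:8]`?

Tutor: Two bonds have to be made, N1-H8 and C9-O7, and one has to be broken, O8-H8.

The step drawn here, read from left to right, is an addition of a carboxylic acid to a carbodiimide over a ring of six, giving the O-acylisourea.

The left side holds two separate molecules. The carbodiimide is `C[N:1]=[C:9]=Nc1cccc(F)c1`, and C9 is its central carbon, where two double bonds meet. N1 carries a methyl group. The other nitrogen carries a phenyl ring with a fluorine meta to that nitrogen. The acid is `[O:7]=[CH:3][OH:8]`, formic acid, the simplest case of its class, with a hydrogen on C3 in place of any carbon group. O7 is its carbonyl oxygen, and O8 is its hydroxyl oxygen, the one bearing H8.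

The two new bonds use different oxygens of the acid: H8 comes from O8, while the oxygen that joins C9 is O7. Three drawn bond types change along with this. N1-C9 drops to a single bond. O7-C3 drops to a single bond as well, and C3-O8 rises to a double bond, making O8 the carbonyl oxygen of the product.

The right side is one molecule, `C[NH:1]/[C:9](=N/c1cccc(F)c1)[O:7][CH:3]=[O:8]`. N1 now bears the former H8, and O7 links C9 to C3, a formyl carbon.

Throughout this class two molecules become one; both reaction energies are differences between the separate, relaxed molecules of the two sides, product side less reactant side; everything here is at B3LYP-D3(BJ)/def2-SVP in the gas phase, the geometries and harmonic frequencies too. The electronic reaction energy of this step, -20.4 kcal/mol, becomes -17.6 kcal/mol with zero-point energy: the correction amounts to +2.8 kcal/mol. Zero-point energy is what vibrations hold even at absolute zero, and the correction is its change from the reactant side to the product side; where two molecules join, part of their translation and rotation turns into new vibrations, which add to the product side's zero-point energy. Class aside, over 30,156 computed steps in which two molecules become one, none larger than 28 non-hydrogen atoms, the median correction is +4.5 kcal/mol, four in five from +3.4 kcal/mol to +5.6 kcal/mol; for a similar step of a class not counted here the rule by the count of molecules says: add 4.5 kcal/mol to its electronic reaction energy; margin 1.1 kcal/mol. That margin comes from the classes counted, most of them cycloadditions, and holds less often outside them. +2.7 kcal/mol is the median correction of 71 counted steps of this one class; four in five of them lie from +2.5 kcal/mol to +3.0 kcal/mol; this step lies inside that range. The reaction energy with zero-point energy of a further step of this class is estimated as its electronic reaction energy plus 2.7 kcal/mol, the margin being 0.3 kcal/mol, and at least four in five of the counted corrections lie that near the median; such a margin covers the correction alone and says nothing of how accurate either reaction energy is. Here the rule by the count of molecules yields -15.9 kcal/mol and the calculation -17.6 kcal/mol: a gap of 1.7 kcal/mol, outside that rule's margin of 1.1 kcal/mol. The class's rule yields -20.4 kcal/mol plus 2.7 kcal/mol, that is -17.7 kcal/mol, and leaves 0.1 kcal/mol to the computed -17.6 kcal/mol: inside the class's margin of 0.3 kcal/mol; of the two the class's rule lands nearer.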